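What sits on the reacting atoms? In `[N-:1]=[N+:6]=[N:8]c1cccc(Cl)c1` the azide chain runs N8, N6, N1. N8 carries a benzene ring, and that ring bears a chlorine meta to N8. In `[CH:4]#[C:3]c1ccco1` the triple bond C4-C3 carries a furan ring on C3 and a hydrogen on C4.

What happens to these atoms? Drawn in one line, the step is `Clc1cccc([N:8]=[N+:6]=[N-:1])c1.c1coc([C:3]#[CH:4])c1>>Clc1cccc(-[n:8]2[n:6][n:1][c:3](-c3ccco3)[cH:4]2)c1`. As drawn, from left to right, this step is a 1,3-dipolar cycloaddition of an azide to an alkyne. The new bonds are N8-C4 and N1-C3. The product has a new ring of five atoms, three nitrogens and two carbons, with the furan ring on C3 and the chlorinated benzene ring on N8.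

What should the climb cost? The forecaster reasoned that the alkyne must bend and that the azide must lose its linear arrangement. It thought that this distortion would carry the cost of the barrier. It expected the chlorine and the furan ring to add small effects on top.

And what should the step release? The forecaster reasoned that a pi bond of the alkyne and the weak pi bonds of the azide would give way to two new sigma bonds. It expected a stabilised ring and a kept conjugation with the furan ring to add to that gain.

How high is the barrier, then? For the count that comes next, unless something else is named, an energy here is an electronic energy at ωB97M-V/def2-TZVP on geometries from B3LYP-D3(BJ)/def2-SVP in the gas phase and a barrier is counted from the separated molecules. The calculation assigns the saddle point a barrier of 18.8 kcal/mol at ωB97M-V/def2-TZVP//B3LYP-D3(BJ)/def2-SVP in the gas phase, in electronic energy, above the separated molecules. The blind forecast of 25.0 kcal/mol for the barrier in electronic energy above the separated molecules at ωB97M-V/def2-TZVP//B3LYP-D3(BJ)/def2-SVP in the gas phase proved 6.2 kcal/mol too high.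

Is that the only place to start counting? The reactant end of the path is a minimum of its own, the complex of the two partners. On that count the saddle point has a barrier of 22.5 kcal/mol at ωB97M-V/def2-TZVP//B3LYP-D3(BJ)/def2-SVP in the gas phase, in electronic energy, above the complex of the two partners.

How far apart do the two zeros lie? Counted from the complex of the two partners the barrier in electronic energy at B3LYP-D3(BJ)/def2-SVP in the gas phase is 5.4 kcal/mol higher than counted from the separated molecules. One caution: in a basis of this size each partner borrows the other's basis functions once the two are close, which lowers the complex and the transition state by a few kcal/mol against the separated molecules (basis-set superposition).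

What do other levels make of the same structures? One set of structures, the saddle point and the minima on both sides as optimised at B3LYP-D3(BJ)/def2-SVP, gives a barrier in electronic energy above the separated molecules in the gas phase of 13.3 kcal/mol at B3LYP-D3(BJ)/def2-SVP, 17.5 kcal/mol at B3LYP/6-31G(d), 11.9 kcal/mol at B3LYP-D3(BJ)/6-31G(d), 13.3 kcal/mol at PBE0-D3(BJ)/def2-SVP and 18.8 kcal/mol at ωB97M-V/def2-TZVP. Taken one at a time, going from B3LYP-D3(BJ)/def2-SVP to B3LYP/6-31G(d)//B3LYP-D3(BJ)/def2-SVP, in electronic energy in the gas phase, raises the barrier, counted from the separated molecules, by 4.2 kcal/mol. In the next comparison, going from B3LYP-D3(BJ)/def2-SVP to B3LYP-D3(BJ)/6-31G(d)//B3LYP-D3(BJ)/def2-SVP, in electronic energy in the gas phase, lowers the barrier, counted from the separated molecules, by 1.4 kcal/mol. For the remaining functional, going from B3LYP-D3(BJ)/def2-SVP to PBE0-D3(BJ)/def2-SVP//B3LYP-D3(BJ)/def2-SVP, in electronic energy in the gas phase, moves the barrier, counted from the separated molecules, by 0.0 kcal/mol: the two values count as about the same.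

What does a surrounding continuum do? In the first of the two solvents, at B3LYP-D3(BJ)/def2-SVP, in electronic energy, a conductor-like polarizable continuum model of acetonitrile in place of the gas phase raises the barrier, counted from the separated molecules, by 1.6 kcal/mol. With its second model, at B3LYP-D3(BJ)/def2-SVP, in electronic energy, the SMD (solvation model based on density) continuum model of acetonitrile in place of the gas phase moves the barrier, counted from the separated molecules, by 0.4 kcal/mol: the two values count as about the same. Turning to the other solvent, at B3LYP-D3(BJ)/def2-SVP, in electronic energy, a conductor-like polarizable continuum model of toluene in place of the gas phase moves the barrier, counted from the separated molecules, by 0.9 kcal/mol: the two values count as about the same. Its second model completes the set: at B3LYP-D3(BJ)/def2-SVP, in electronic energy, the SMD (solvation model based on density) continuum model of toluene in place of the gas phase moves the barrier, counted from the separated molecules, by 0.3 kcal/mol: the two values count as about the same.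

Where does the step lead? The path closes with a -69.4 kcal/mol reaction energy at ωB97M-V/def2-TZVP//B3LYP-D3(BJ)/def2-SVP in the gas phase, in electronic energy, between the minima at the two ends of the path. The geometries' own level has a -67.1 kcal/mol reaction energy at B3LYP-D3(BJ)/def2-SVP in the gas phase, in electronic energy, between the minima at the two ends of the path. The step also shows a -73.3 kcal/mol reaction energy at ωB97M-V/def2-TZVP//B3LYP-D3(BJ)/def2-SVP in the gas phase, in electronic energy, between the separate, relaxed molecules of the two sides. The blind forecast of -52.0 kcal/mol for the reaction energy in electronic energy between the separate, relaxed molecules of the two sides at ωB97M-V/def2-TZVP//B3LYP-D3(BJ)/def2-SVP in the gas phase proved 21.3 kcal/mol too high.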